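`CC[C@]1(C)C[C@H:4]2[CH:3]=[CH:8][C@@H:7]1[N:5]=[N:1]2>>CC[C@]1(C)C[CH:4]=[CH:3][CH:8]=[CH:7]1.[N:1]#[N:5]`

`CC(=O)N(C)[C@@]1(C)C[C@@H:4]2[CH:3]=[CH:8][C@H:7]1[N:5]=[N:1]2>>CC(=O)N(C)[C@@]1(C)C[CH:4]=[CH:3][CH:8]=[CH:7]1.[N:1]#[N:5]`

Taken from left to right as drawn, each of the two reactions is a retro-Diels-Alder loss of dinitrogen from the bridged adduct of an azine and an alkene or allene.

Single change between the two structures: where the ethyl member has an ethyl group on its quaternary ring carbon, the acetyl(methyl)amino member has an acetyl(methyl)amino group, bound to that carbon through the amide nitrogen. Left-hand side of each: one bridged bicycle with C4 and C7 as bridgeheads. Three bridges link them: the nitrogen pair N1 and N5, doubly bonded to each other; the carbon pair C3 and C8, also doubly bonded; and a saturated pair, a methylene carbon on C4 and the quaternary carbon on C7. Right-hand side of each: two molecules, dinitrogen and a six-membered carbocycle holding two double bonds. In both members, C4-N1 and N5-C7 break. N1-N5 rises to a triple bond. C4-C3 and C7-C8 each rise to a double bond, and C8-C3 drops to a single bond. The changed group sits next to an atom whose bonds change: on both sides, its ring carbon is bonded directly to C7 and is separated from C4 by the methylene carbon.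

The structures of reactants and products were optimised once, in the gas phase, and both media use them; for both members the reaction energy is taken between the separate, relaxed molecules of the two sides, right-hand side less left-hand side; the four reaction energies are electronic energies, computed at B3LYP-D3(BJ)/def2-SVP; lower means further towards the negative; at 1.0 kcal/mol or less apart, two reaction energies are too close to call.

In the gas phase, -34.8 kcal/mol is computed as the reaction energy of the ethyl member, -33.2 kcal/mol as that of the acetyl(methyl)amino member: a difference of 1.6 kcal/mol, and the ethyl member lies lower.

The ethyl member's reaction energy in a conductor-like polarizable continuum model of acetonitrile amounts to -31.5 kcal/mol, the acetyl(methyl)amino member's to -30.7 kcal/mol; the two differ by 0.8 kcal/mol: too close to call.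

Subtracting the ethyl member's reaction energy from the acetyl(methyl)amino member's gives the energy of a formal exchange: the acetyl(methyl)amino member's reaction forwards, the ethyl member's backwards.

From the gas phase to the conductor-like model of acetonitrile, +3.3 kcal/mol is the shift of the ethyl member's reaction energy and +2.5 kcal/mol that of the acetyl(methyl)amino member's; the difference reads +1.6 kcal/mol in the gas phase and +0.8 kcal/mol in the conductor-like model of acetonitrile and so changes by 0.8 kcal/mol.

From 385 reactions of this class 416 pairs were formed and counted: this change of medium shifts a reaction energy by 2.4 kcal/mol and the difference within a pair by 0.3 kcal/mol, median sizes; in eight pairs out of ten the difference changes by at most 0.7 kcal/mol; a lower member is named in the gas phase in 191 pairs; in the conductor-like model of acetonitrile that member stays lower in 157, gives way in none, and the call is too close in 34; this pair is one of the pairs counted for the class.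

In the case of one more pair from this class, no correction is applied: the difference in the gas phase is taken over in the conductor-like model of acetonitrile, and eight times out of ten that misses by 0.7 kcal/mol or less; of the 191 ranked pairs the ranking survives in 157; a difference changes by 0.3 kcal/mol in the median, a reaction energy on its own shifts by 2.4 kcal/mol: at least twice as much; the accuracy of the continuum model is not what these counts test.

Held against that rule, this pair's difference changes by 0.8 kcal/mol, outside the rule's 0.7 kcal/mol; the ethyl member lies lower in the gas phase, while in the conductor-like model of acetonitrile no lower member can be named.

How often such an estimate holds was counted on some computed cases of the class; for further cases it may hold less often.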